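As drawn, `CCOC(=O)c1ccc(/[C:8]([N:2]=[N+:6]=[N-:1])=[N:7]\C)cc1>>CCOC(=O)c1ccc(-[c:8]2[n:2][n:6][n:1][n:7]2C)cc1` has C8 carrying three groups: the azide chain through N2, the nitrogen N7 through a double bond, and a benzene ring whose ethyl ester group stands para to C8. N7 bears a methyl group. The azide chain runs from N2 through N6, which carries the formal positive charge, to N1, which carries the formal negative charge. The product holds a five-membered ring of one carbon and four nitrogen atoms, with the benzene ring on that carbon and the methyl group on a nitrogen next to it. As drawn, from left to right, this step is an azide-tetrazole ring closure. N7-N1 forms between the end of the azide chain and the methyl-bearing nitrogen, and no bond breaks. C8-N2 and N7-C8 are both ring bonds of the product.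

The saddle point of this closure and the minima on both sides were optimised at B3LYP-D3(BJ)/def2-SVP, and every other level here is a single point on those structures. Two questions are open. How high is the barrier to closing N7-N1? How far do that number and the reaction energy differ from one level to the next?

Unless something else is named, an energy here is an electronic energy at B3LYP-D3(BJ)/def2-SVP in the gas phase, and a barrier is counted from the reactant at its lowest located minimum. The closure faces a 13.1 kcal/mol barrier in electronic energy above the reactant at its lowest located minimum at B3LYP-D3(BJ)/def2-SVP in the gas phase. The step as a whole has a reaction energy in electronic energy between the separate, relaxed molecules of the two sides at B3LYP-D3(BJ)/def2-SVP in the gas phase that comes to -18.1 kcal/mol.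

The first single point on these structures brings a 13.9 kcal/mol barrier in electronic energy above the reactant at its lowest located minimum at PBE0-D3(BJ)/def2-TZVP//B3LYP-D3(BJ)/def2-SVP in the gas phase. For the step as a whole, the same calculation gives a reaction energy in electronic energy between the separate, relaxed molecules of the two sides at PBE0-D3(BJ)/def2-TZVP//B3LYP-D3(BJ)/def2-SVP in the gas phase that comes to -22.8 kcal/mol. In electronic energy in the gas phase, the change from B3LYP-D3(BJ)/def2-SVP to PBE0-D3(BJ)/def2-TZVP//B3LYP-D3(BJ)/def2-SVP moves the barrier, counted from the reactant at its lowest located minimum, by 0.8 kcal/mol, which counts as about the same.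

Two levels remain, and they share one functional with different basis sets. The closure now faces a 14.2 kcal/mol barrier in electronic energy above the reactant at its lowest located minimum at ωB97X-D/6-311+G(d,p)//B3LYP-D3(BJ)/def2-SVP in the gas phase. The step as a whole has a reaction energy in electronic energy between the separate, relaxed molecules of the two sides at ωB97X-D/6-311+G(d,p)//B3LYP-D3(BJ)/def2-SVP in the gas phase that comes to -22.6 kcal/mol. In electronic energy in the gas phase, the change from B3LYP-D3(BJ)/def2-SVP to ωB97X-D/6-311+G(d,p)//B3LYP-D3(BJ)/def2-SVP raises the barrier, counted from the reactant at its lowest located minimum, by 1.1 kcal/mol.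

The remaining basis set gives the closure a 15.2 kcal/mol barrier in electronic energy above the reactant at its lowest located minimum at ωB97X-D/def2-TZVP//B3LYP-D3(BJ)/def2-SVP in the gas phase. For the whole step, the calculation arrives at a reaction energy in electronic energy between the separate, relaxed molecules of the two sides at ωB97X-D/def2-TZVP//B3LYP-D3(BJ)/def2-SVP in the gas phase that comes to -22.0 kcal/mol. In electronic energy in the gas phase, the change from B3LYP-D3(BJ)/def2-SVP to ωB97X-D/def2-TZVP//B3LYP-D3(BJ)/def2-SVP raises the barrier, counted from the reactant at its lowest located minimum, by 2.1 kcal/mol.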